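What could the forecaster see? It saw the drawn structures and the bonds that change. It saw no number from the calculation: no length at the saddle point, no height of a barrier, no bond order. The drawing is where a careful reader has to begin as well, and the drawn step is `COc1cc[c:2]([C:1](=[O:6])[N-:5][O:8][C:9](C)=O)cc1>>COc1cc[c:2]([N:5]=[C:1]=[O:6])cc1.C[C:9](=O)[O-:8]`.

The step drawn here, read from left to right, is a Lossen rearrangement of an O-acyl hydroxamate anion to an isocyanate and a carboxylate ion.

What does the drawing settle? On the left, N5 bears the negative charge and is joined to the carbonyl carbon C1 and to the oxygen O8. O8 carries the acetyl group through C9. C1 holds O6 and the ring carbon C2, and the ring has a methoxy group para to C2. On the right, C2 is bonded to N5, and both N5 and O6 are double-bonded to C1. O8 has gone off with the acetyl group as an acetate ion. Reading the two sides against each other, C2-N5 forms, C2-C1 breaks and N5-O8 breaks, while C1-N5 rises to a double bond.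

What can be reasoned from that alone? The forecaster judged acetate a good leaving group and expected the cleavage of N5-O8 to be not very costly. It reasoned that the para methoxy group should spread the positive character building at C2 in a bridged transition state and should lower the barrier. The forecaster inferred a figure for the barrier from these points. The forecaster pictured the ring bridging C1 and N5 at the saddle point, with C2-C1 stretched but still present. It expected N5-O8 to be well extended because the cleavage of that bond should start the process. It reasoned that this departure would be advanced while the migration would stand about midway. It concluded that the transition state should be central.

Each of those statements needs a number to test it. The questions come one at a time.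

What happens to the old bond from the ring to C1? The calculation has C2-C1 at 1.51 Å at the reactant end of the path and C2-C1 at 1.59 Å at the transition state. The forecast of 1.85 Å for C2-C1 came out 0.26 Å too long.

And the bond to the acetate oxygen? The optimised structures have N5-O8 at 1.45 Å at the reactant end of the path and N5-O8 at 2.15 Å at the transition state. The forecast of 2.00 Å for N5-O8 came out 0.15 Å too short, which counts as a hit.

That leaves the third drawn bond, the one that must form. The path carries C2-N5 at 1.93 Å and C2-N5 at 1.39 Å at the product end of the path.

How high does the saddle point stand? A height needs a reference. Barriers are counted from the minimum at the reactant end of the path; unless something else is named they are given in enthalpy, in a conductor-like polarizable continuum model of water, at ωB97M-V/def2-TZVP//B3LYP-D3(BJ)/ma-def2-SVP (with p functions on hydrogen); the geometries were optimised in that medium too. The calculation gives a barrier of 27.0 kcal/mol in enthalpy above the minimum at the reactant end of the path at ωB97M-V/def2-TZVP//B3LYP-D3(BJ)/ma-def2-SVP (with p functions on hydrogen) in a conductor-like polarizable continuum model of water. The blind forecast of 20.0 kcal/mol for the barrier in enthalpy above the minimum at the reactant end of the path at ωB97M-V/def2-TZVP//B3LYP-D3(BJ)/ma-def2-SVP (with p functions on hydrogen) in a conductor-like polarizable continuum model of water came out 7.0 kcal/mol too low.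

And the step as a whole? It carries a -28.5 kcal/mol reaction energy in enthalpy between the minima at the two ends of the path at ωB97M-V/def2-TZVP//B3LYP-D3(BJ)/ma-def2-SVP (with p functions on hydrogen) in a conductor-like polarizable continuum model of water.

Length and height still leave a question open: how far has each bond come at the saddle point? Answering it needs a measure of bonding and of charge. Charges are IAO charges and bond orders are Wiberg bond orders in the IAO basis, at B3LYP-D3(BJ)/ma-def2-SVP (with p functions on hydrogen). For the bond that must form, the saddle point has a bond order of 0.36 for C2-N5 at the transition state. Of the two bonds that must break, the bond order of C2-C1 at the transition state, 0.71, is larger than that of N5-O8, 0.25. C1 has its own bonds to check, and there the structure shows a bond order of 1.63 for C1-N5 at the transition state and a bond order of 1.55 for C1-O6. On the acetate side stands a bond order of 1.39 for O8-C9.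

What do the two atoms of the nitrogen-oxygen bond carry? The nitrogen has -0.40 e on N5 at the reactant end of the path and -0.31 e on N5 at the transition state. The oxygen has -0.28 e on O8 at the reactant end of the path and -0.58 e on O8 at the transition state.

What remains is to turn bond orders into a position on the path: how much of each change has happened at the saddle point? N5-O8 stands at 72% of its change in bond order. For the forming bond, C2-N5 stands at 33% of its change in bond order. C2-C1 stands at 28% of its change in bond order.

And the sequence along the path? Along the path N5-O8 changes before C2-C1, and along the path C2-N5 lags behind N5-O8.

How many stages does the change take? Along the path the bonds change in one stage.

One figure remains for the transition state as a whole. On average the three forming and breaking bonds stand at 45% of their change in bond order at the transition state. The blind forecast that the transition state would be central holds: the saddle point is central.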